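`N[CH2:2][CH:9](CO)[OH:7].[NH:6]=[CH2:5]`

How much does the barrier of this step change when I take another level of theory?

Start with the ring of six atoms in which the bonds change at the saddle point: C2, C9, O7, H7, N6 and C5, in that order around the ring. The reactant `N[CH2:2][CH:9]([OH:7])CO` brings C2, which carries the amino group and is joined to C9. C9 carries a hydroxymethyl group and O7, and O7 carries H7. The other reactant, `[CH2:5]=[NH:6]`, brings the double bond between C5 and N6.

Now walk around the ring. C2-C9 breaks and C5-C2 forms, so C2 with its amino group ends up on C5. O7-H7 breaks and N6-H7 forms, so H7 passes from oxygen to nitrogen. C9-O7 rises to a double bond, and C5-N6 drops to a single bond. Two bonds form and two break in the same step, and the products are `O=CCO` and `NCCN`.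

The saddle point and the minima on both sides were optimised at B3LYP-D3(BJ)/def2-SVP. Every other level is a single point on those geometries: the atoms stay where that optimisation left them, and only the energy is worked out anew. That leaves three questions for you. How high does this saddle point stand? What does each of the other levels do to that height? And what energy belongs to the step as a whole?

To begin, unless something else is named, an energy here is an electronic energy at B3LYP-D3(BJ)/def2-SVP in the gas phase, and a barrier is counted from the separated molecules. Take the shifts one at a time, starting with the dispersion term. At B3LYP-D3(BJ)/def2-SVP, in electronic energy, the D3(BJ) dispersion term lowers the barrier, counted from the separated molecules, by 5.9 kcal/mol. The next level in line has another method and another basis set in its name. Going from B3LYP-D3(BJ)/def2-SVP to M06-2X/def2-TZVP//B3LYP-D3(BJ)/def2-SVP, in electronic energy in the gas phase, raises the barrier, counted from the separated molecules, by 9.1 kcal/mol. One level remains. Going from B3LYP-D3(BJ)/def2-SVP to ωB97M-V/def2-TZVP//B3LYP-D3(BJ)/def2-SVP, in electronic energy in the gas phase, raises the barrier, counted from the separated molecules, by 10.0 kcal/mol.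

With the shifts in hand, what are the barriers themselves? With the saddle point and the minima on both sides kept as optimised at B3LYP-D3(BJ)/def2-SVP, the barrier in electronic energy above the separated molecules in the gas phase comes to 55.7 kcal/mol at B3LYP-D3(BJ)/def2-SVP, 61.5 kcal/mol at B3LYP/def2-SVP, 64.8 kcal/mol at M06-2X/def2-TZVP and 65.7 kcal/mol at ωB97M-V/def2-TZVP.

Now for the step as a whole, from the two reactants to the two products. Begin with a reaction energy in electronic energy between the separate, relaxed molecules of the two sides at B3LYP-D3(BJ)/def2-SVP in the gas phase that comes to -3.9 kcal/mol. Next comes a reaction energy in electronic energy between the separate, relaxed molecules of the two sides at B3LYP/def2-SVP//B3LYP-D3(BJ)/def2-SVP in the gas phase that comes to -5.5 kcal/mol. After that stands a reaction energy in electronic energy between the separate, relaxed molecules of the two sides at M06-2X/def2-TZVP//B3LYP-D3(BJ)/def2-SVP in the gas phase that comes to -4.2 kcal/mol. The list closes with a reaction energy in electronic energy between the separate, relaxed molecules of the two sides at ωB97M-V/def2-TZVP//B3LYP-D3(BJ)/def2-SVP in the gas phase that comes to -4.8 kcal/mol.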